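Question: for the ring closure `C=C[N:5]=[N+:6]=[N-:3].COC[CH:2]=[CH2:4]>>C=C[N:5]1[N:6]=[N:3][CH2:4][C@@H:2]1COC`, what does "the barrier" amount to, and how does the number depend on how it is quoted?

Start from the structures as drawn. The azide `C=C[N:5]=[N+:6]=[N-:3]` carries a vinyl group on N5, while N3 is its free terminal nitrogen and N6 sits between the two. The alkene `[CH2:4]=[CH:2]COC` has an unsubstituted methylene end, C4, and a carbon C2 that bears the methoxymethyl group. N5-C2 forms and N3-C4 forms, so the reacting atoms close a ring of five. C2-C4 and N5-N6 each drop to a single bond. The substituted nitrogen thus ends up beside the substituted carbon in `C=CN1N=NC[C@@H]1COC`.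

From these structures the forecaster reasoned that neither partner carries a group that would help the addition along. It reasoned that the vinyl group delocalizes the azide and should push the barrier up. The forecaster expected a further cost from joining the substituted nitrogen to the substituted carbon. For the reaction energy the forecaster argued that two new sigma bonds to nitrogen should release energy. It thought that the lost link between vinyl group and azide would take some of that release back.

Now the convention: barriers are counted from the separated molecules; unless something else is named they are given in electronic energy, in the gas phase, at ωB97M-V/def2-TZVP//B3LYP-D3(BJ)/def2-SVP. For the saddle point the calculation gives a barrier of 20.6 kcal/mol in electronic energy above the separated molecules at ωB97M-V/def2-TZVP//B3LYP-D3(BJ)/def2-SVP in the gas phase. On the height of the climb, the blind forecast of 25.0 kcal/mol for the barrier in electronic energy above the separated molecules at ωB97M-V/def2-TZVP//B3LYP-D3(BJ)/def2-SVP in the gas phase came out 4.4 kcal/mol too high. The calculation also gives a reaction energy of -34.3 kcal/mol in electronic energy between the separate, relaxed molecules of the two sides at ωB97M-V/def2-TZVP//B3LYP-D3(BJ)/def2-SVP in the gas phase. On that quantity, the blind forecast of -19.0 kcal/mol for the reaction energy in electronic energy between the separate, relaxed molecules of the two sides at ωB97M-V/def2-TZVP//B3LYP-D3(BJ)/def2-SVP in the gas phase came out 15.3 kcal/mol too high.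

Next, the kind of energy. Zero-point energy is the vibrational energy that a molecule keeps even in its lowest quantum state. According to the calculation, going from electronic energy to electronic energy with zero-point energy raises the barrier, counted from the separated molecules, by 1.2 kcal/mol. One kind further, going from electronic energy to enthalpy moves the barrier, counted from the separated molecules, by 0.7 kcal/mol, which counts as about the same. For the free energy the calculation finds that going from electronic energy to free energy (harmonic, 1 atm) raises the barrier, counted from the separated molecules, by 13.0 kcal/mol. With the other treatment of the low modes the calculation gives a barrier of 34.6 kcal/mol in free energy (low modes after Grimme, 1 atm) above the separated molecules at ωB97M-V/def2-TZVP//B3LYP-D3(BJ)/def2-SVP in the gas phase. With the other standard state it gives a barrier of 32.7 kcal/mol in free energy (low modes after Grimme, 1 M) above the separated molecules at ωB97M-V/def2-TZVP//B3LYP-D3(BJ)/def2-SVP in the gas phase.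

Finally, the level of theory, with the structure of the saddle point kept as it is. The calculations show that on this one geometry the barrier in electronic energy above the separated molecules in the gas phase comes to 14.3 kcal/mol at B3LYP-D3(BJ)/def2-SVP, 20.0 kcal/mol at M06-2X/def2-SVP, 22.0 kcal/mol at ωB97X-D/def2-TZVP and 20.6 kcal/mol at ωB97M-V/def2-TZVP. Against the geometry's own level, going from B3LYP-D3(BJ)/def2-SVP to M06-2X/def2-SVP//B3LYP-D3(BJ)/def2-SVP, in electronic energy in the gas phase, raises the barrier by 5.7 kcal/mol. Likewise, going from B3LYP-D3(BJ)/def2-SVP to ωB97X-D/def2-TZVP//B3LYP-D3(BJ)/def2-SVP, in electronic energy in the gas phase, raises the barrier by 7.8 kcal/mol.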